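`F[C:3][F:6].COC(=O)OC(C)(C)[C:4]#[CH:2]`

Take nothing on trust and start with what is drawn. C4 bears a quaternary carbon with two methyl groups, and that same carbon bears the oxygen of a methyl carbonate. C2 bears one hydrogen and is the terminal carbon of the alkyne. C3 bears two fluorine atoms, F6 one of them, and nothing else. The reaction as drawn is `F[C:3][F:6].COC(=O)OC(C)(C)[C:4]#[CH:2]>>COC(=O)OC(C)(C)[C:4]1=[CH:2][C@@:3]1(F)[F:6]`. As drawn, from left to right, this step is an addition of a singlet carbene to an alkyne (a cyclopropene forms). Two bonds form, C3-C2 and C3-C4. The drawn product holds a three-membered ring. In that product C3 keeps both fluorine atoms and C2 keeps its hydrogen. Between C2 and C4 the drawing shows a triple bond on the left and a double bond on the right.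

What should one expect from these structures? The forecaster reasoned that the two fluorine atoms would make C3 electrophilic but sluggish. It reasoned that the triple bond would be a poor acceptor of a carbene. It concluded that both should push the barrier up. The forecaster expected attack at the terminal C2, so C3-C2 should form earlier and C3-C4 should close later. It judged that the triple bond would have to distort appreciably. It concluded that the transition state should therefore sit around the middle of the path. One smooth stage through a single transition state was expected, with no discrete intermediate.

Is any of this sound? The distances from C3 are the place to start. Unless something else is named, an energy here is an electronic energy at B3LYP-D3(BJ)/def2-SVP in the gas phase, and a barrier is counted from the complex of the two partners. Bond orders are Wiberg bond orders in the IAO basis.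

How long are C3-C2 and C3-C4 on the way up to the transition state? 24% into the stretch of the path in which the bonds change, the electronic energy at B3LYP-D3(BJ)/def2-SVP in the gas phase stands at 7.0 kcal/mol above the complex of the two partners; C3-C2 is 2.70 Å long (bond order 0.18), C3-C4 is 2.21 Å long (0.20).

C3-C2 and C3-C4 remain the bonds to watch. Where does the transition state lie? The transition state lies at 37% of the stretch of the path in which the bonds change. The blind forecast that the transition state would be central does not hold: the two forming bonds have made 36% of their change in bond order at the transition state, on average: by that measure (under 40% early, over 60% late) it is early; where it lies on the way, in per cent of the stretch, is another measure.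

How high is the climb to it? The calculation gives a barrier of 14.5 kcal/mol in electronic energy above the complex of the two partners at ωB97M-V/def2-TZVP//B3LYP-D3(BJ)/def2-SVP in the gas phase. Beside it stands a barrier of 8.6 kcal/mol in electronic energy above the complex of the two partners at B3LYP-D3(BJ)/def2-SVP in the gas phase. The blind forecast of 15.0 kcal/mol for the barrier in electronic energy above the complex of the two partners at B3LYP-D3(BJ)/def2-SVP in the gas phase was 6.4 kcal/mol too high.

Does C3-C2 change ahead of C3-C4? The blind forecast that C3-C2 would change before C3-C4 along the path has the numbers leaning against it: the lengths and bond orders put C3-C4 ahead, though not by enough on every measure for a firm call. On the shape of the path, the forecast that the path would run in one stage holds: along the path the bonds change in one stage.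

What do C3-C2 and C3-C4 measure beyond the transition state? 73% into the stretch of the path in which the bonds change, the electronic energy at B3LYP-D3(BJ)/def2-SVP in the gas phase stands at 6.3 kcal/mol below the complex of the two partners; C3-C2 is 2.14 Å long (bond order 0.66), C3-C4 is 1.45 Å long (1.05). At 73% of that stretch the path is not yet at its end: the energy there lies 47.8 kcal/mol above the minimum at the product end of the path. The step has a reaction energy of -54.1 kcal/mol in electronic energy between the minima at the two ends of the path at B3LYP-D3(BJ)/def2-SVP in the gas phase.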